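On the board we have `C[S-:2].C[CH2:1][N+:3](C)(C)C>>C[S:2][CH2:1]C.C[N:3](C)C`, and two bonds change in it: S2-C1 forms and C1-N3 breaks. As drawn, from left to right, this step is a bimolecular nucleophilic substitution at an onium salt by an anion. As drawn, S2 carries the negative charge and N3 carries the positive charge. C1 is the methylene carbon of the ethyl group, and it is bonded to N3 on the starting side and to S2 on the product side. N3 leaves with its three methyl groups as the neutral amine `CN(C)C`, and S2 ends up in the neutral thioether `CCSC`.

Now our questions. How high does the saddle point of this step stand? And which number do we mean when we say "the barrier": which kind of energy, and which level of theory?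

Before any height goes on the board, we fix the convention: unless the sentence names something else, read every energy as electronic energy at ωB97M-V/def2-TZVP on geometries from B3LYP-D3(BJ)/ma-def2-SVP (with p functions on hydrogen) in a conductor-like polarizable continuum model of acetonitrile and every barrier as measured from the separated molecules; the geometries were optimised in that medium too. On that footing the saddle point carries a barrier of 24.6 kcal/mol above the separated molecules, in electronic energy at ωB97M-V/def2-TZVP//B3LYP-D3(BJ)/ma-def2-SVP (with p functions on hydrogen) in a conductor-like polarizable continuum model of acetonitrile. We now go from this bare number to the next kind of energy, one kind at a time.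

Zero-point energy comes in next, and the saddle point carries a barrier of 22.4 kcal/mol above the separated molecules, in electronic energy with zero-point energy at ωB97M-V/def2-TZVP//B3LYP-D3(BJ)/ma-def2-SVP (with p functions on hydrogen) in a conductor-like polarizable continuum model of acetonitrile. Enthalpy is the following kind on our list, and the same saddle point has a barrier of 23.0 kcal/mol above the separated molecules, in enthalpy at ωB97M-V/def2-TZVP//B3LYP-D3(BJ)/ma-def2-SVP (with p functions on hydrogen) in a conductor-like polarizable continuum model of acetonitrile.

The free energy of activation is the difference in Gibbs free energy between the saddle point and the separated molecules, each in the chosen standard state. In the harmonic treatment we write down a barrier of 31.1 kcal/mol above the separated molecules, in free energy (harmonic, 1 atm) at ωB97M-V/def2-TZVP//B3LYP-D3(BJ)/ma-def2-SVP (with p functions on hydrogen) in a conductor-like polarizable continuum model of acetonitrile. The low modes are the next choice, and here we write down a barrier of 32.1 kcal/mol above the separated molecules, in free energy (low modes after Grimme, 1 atm) at ωB97M-V/def2-TZVP//B3LYP-D3(BJ)/ma-def2-SVP (with p functions on hydrogen) in a conductor-like polarizable continuum model of acetonitrile. The standard state is the final choice, and the harmonic treatment brings us to a barrier of 29.2 kcal/mol above the separated molecules, in free energy (harmonic, 1 M) at ωB97M-V/def2-TZVP//B3LYP-D3(BJ)/ma-def2-SVP (with p functions on hydrogen) in a conductor-like polarizable continuum model of acetonitrile. For the low modes after Grimme, the same saddle point carries a barrier of 30.2 kcal/mol above the separated molecules, in free energy (low modes after Grimme, 1 M) at ωB97M-V/def2-TZVP//B3LYP-D3(BJ)/ma-def2-SVP (with p functions on hydrogen) in a conductor-like polarizable continuum model of acetonitrile.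

With the saddle point and the minima on both sides kept as optimised at B3LYP-D3(BJ)/ma-def2-SVP (with p functions on hydrogen), the barrier in electronic energy above the separated molecules in a conductor-like polarizable continuum model of acetonitrile comes to 21.5 kcal/mol at B3LYP-D3(BJ)/ma-def2-SVP (with p functions on hydrogen), 25.7 kcal/mol at M06-2X/def2-TZVP, 26.3 kcal/mol at ωB97X-D/def2-TZVP and 24.6 kcal/mol at ωB97M-V/def2-TZVP.

Where does the step lead? The step has a reaction energy of -5.4 kcal/mol between the minima at the two ends of the path, in electronic energy at B3LYP-D3(BJ)/ma-def2-SVP (with p functions on hydrogen) in a conductor-like polarizable continuum model of acetonitrile. The step shows a reaction energy of -8.9 kcal/mol between the minima at the two ends of the path, in electronic energy at ωB97M-V/def2-TZVP//B3LYP-D3(BJ)/ma-def2-SVP (with p functions on hydrogen) in a conductor-like polarizable continuum model of acetonitrile.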